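We begin with the groups as drawn in `O=C[C:3](=[CH2:9])[CH2:5][O:1][C:2]#[N:4]>>O=C[C:3]([CH2:9][N:4]=[C:2]=[O:1])=[CH2:5]`. C3 carries the aldehyde group and stands between two other carbons: the methylene end C9, joined to it by a double bond, and the methylene C5, joined to it by a single bond. C5 carries O1, O1 is bonded to C2, and C2 is joined by a triple bond to the terminal nitrogen N4. On the right-hand side the aldehyde group is still on C3, but C3 now has its double bond to C5, and C9 carries N4, with C2 between N4 and O1 in a chain of two double bonds. So N4-C9 forms and O1-C5 breaks. C3-C9 drops to a single bond, C5-C3 rises to a double bond and C2-O1 rises to a double bond.

As drawn, from left to right, this step is a [3,3]-sigmatropic rearrangement of an allylic cyanate or thiocyanate to an isocyanate or isothiocyanate.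

Let us first hear what a forecaster expected from the drawing alone. The forecaster pictured O1, C2, N4, C9, C3 and C5 in one cyclic transition structure, and it expected a single passage over one saddle with no intermediate. The forecaster reasoned that the cyanate oxygen was a good leaving group and that N4 was only a modest nucleophile, so O1-C5 should change before N4-C9. The forecaster reasoned that a strongly exothermic step should not have a late transition state. It argued that a breaking bond already advanced at the saddle should rule out a very early one, so the transition state should sit centrally. The forecaster judged that the isocyanate was much more stable than the cyanate, and it reasoned that this push should keep the step facile.

We turn to the calculation. Unless something else is named, barriers are counted from the minimum at the reactant end of the path and given in electronic energy, in the gas phase, at B3LYP-D3(BJ)/def2-SVP. By bond order is meant the Wiberg bond order in the IAO basis, by charge the IAO charge.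

First the overall shape of the path. The blind forecast that the path would run in one stage holds: the path has a single stage.

Where on the path does the transition state lie? The transition state comes at 35% of the stretch of the path in which the bonds change.

How high is that saddle? We find a barrier that comes to 19.4 kcal/mol in electronic energy above the minimum at the reactant end of the path at ωB97M-V/def2-TZVP//B3LYP-D3(BJ)/def2-SVP in the gas phase. Next to it stands a barrier that comes to 16.2 kcal/mol in electronic energy above the minimum at the reactant end of the path at B3LYP-D3(BJ)/def2-SVP in the gas phase. The blind forecast of 26.0 kcal/mol for the barrier in electronic energy above the minimum at the reactant end of the path at B3LYP-D3(BJ)/def2-SVP in the gas phase lies 9.8 kcal/mol over the calculated value.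

Now the position of the saddle in terms of bond change. The blind forecast that the transition state would be central does not hold: early or late is judged here by the bond orders: on average the two forming and breaking bonds have come 39% of their way at the transition state (early under 40%, late over 60%), which makes it early; the place on the way, in per cent of the stretch, is a second measure.

Do O1-C5 and N4-C9 change together or one after the other? The blind forecast that O1-C5 would change before N4-C9 along the path holds: along the path N4-C9 lags behind O1-C5. O1-C5 has made half of its change by 32% of the stretch of the path in which the bonds change, and N4-C9 has made half of its change by 56% of that stretch.

We look at N4-C9 and O1-C5 once more. 51% of the way along the stretch of the path in which the bonds change, the electronic energy at B3LYP-D3(BJ)/def2-SVP in the gas phase lies 13.1 kcal/mol above the minimum at the reactant end of the path; N4-C9 measures 2.08 Å (bond order 0.43), O1-C5 measures 2.17 Å (0.20).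

We stay with N4-C9 and O1-C5 for the next point. 99% of the way along that stretch, the energy lies at -14.4 kcal/mol; N4-C9 measures 1.51 Å (bond order 0.90), O1-C5 measures 2.68 Å (0.02).

From the point at 99% of that stretch the energy has 14.0 kcal/mol yet to fall to the minimum at the product end of the path. For the whole step the calculation gives a -28.4 kcal/mol reaction energy in electronic energy between the minima at the two ends of the path at B3LYP-D3(BJ)/def2-SVP in the gas phase.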